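To the forecaster, the first thought on seeing `Cl/[CH:5]=[CH:2]/COC/[CH:3]=[CH:9]/[CH:6]=[CH2:1]` was that of an intramolecular cycloaddition between a four-carbon diene and a two-carbon partner within one chain. The drawn structures allow that reading. C3, C9, C6 and C1 make up the butadiene unit, C5 and C2 the chlorovinyl group, and a chain of carbon, oxygen and carbon joins C3 to C2. In the product `Cl[C@H:5]1[CH2:1][CH:6]=[CH:9][C@@H:3]2COC[C@@H:2]21` two new bonds appear: C1-C5 forms and C3-C2 forms. The five-membered ring that contains the oxygen shares an edge with a six-membered carbon ring. C6-C9 rises to a double bond, while C1-C6, C9-C3 and C5-C2 each drop to a single bond. The path treated here is the one whose transition state has the cis shape.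

The forecaster reasoned that neither partner was electronically activated, and it thought the chlorine only a weak acceptor. It expected the tether to help the electronic energy of activation hardly at all, and it guessed a barrier suited to an unpolarised cycloaddition. On geometry, the forecaster argued that the tether would keep C3 and C2 close, so that C3-C2 should be the shorter of the two forming bonds. The forecaster thought that chlorine on C5 would stabilise partial radical or cationic character there, so that C1-C5 should be the longer one. The forecaster judged both guessed distances to belong to a saddle point midway between the two ends, and it expected a central transition state.

The geometry comes before the energy. At the chlorine-bearing end of the dienophile, the optimised saddle point has a C1-C5 distance of 2.25 Å at the transition state, against a C1-C5 distance of 1.52 Å at the product end of the path. For this contact, the blind forecast of 2.35 Å for C1-C5 at the transition state is 0.10 Å longer than the calculated value and counts as a hit. At the tethered end the same structure shows a C3-C2 distance of 2.26 Å, and the completed bond appears as a C3-C2 distance of 1.55 Å at the product end of the path. The blind forecast of 2.15 Å for C3-C2 at the transition state is 0.11 Å shorter than the calculated value and counts as a hit. Set side by side, C1-C5 at the transition state, 2.25 Å, and C3-C2, 2.26 Å, are about the same.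

How far the electrons have moved is a separate question from the distances, and it needs a definition: bond orders are Wiberg bond orders in the IAO basis and charges are IAO charges, at B3LYP-D3(BJ)/def2-SVP. By that count, C1-C5 has made 36% of its change in bond order at the transition state, and C3-C2 has made 34% of its change in bond order. Within the carbon framework the calculation finds C6-C9 with a bond order of 1.37, beside C1-C6 with a bond order of 1.52 and C9-C3 with a bond order of 1.49. The dienophile carries C5-C2 with a bond order of 1.50. Over both new contacts, the two forming bonds have made 35% of their change in bond order on average. On the place of the saddle point along the path, the blind forecast that the transition state would be central does not hold: the saddle point is early.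

The energies remain, and their convention has to be fixed: barriers are counted from the reactant at its lowest located minimum; unless something else is named they are given in electronic energy, in the gas phase, at ωB97M-V/def2-TZVP//B3LYP-D3(BJ)/def2-SVP. The ring closure comes with a reaction energy in electronic energy between the separate, relaxed molecules of the two sides at ωB97M-V/def2-TZVP//B3LYP-D3(BJ)/def2-SVP in the gas phase that comes to -43.0 kcal/mol. Reaching the cis saddle point costs a barrier of 28.3 kcal/mol in electronic energy above the reactant at its lowest located minimum at ωB97M-V/def2-TZVP//B3LYP-D3(BJ)/def2-SVP in the gas phase. As to that height, the blind forecast of 28.0 kcal/mol for the barrier in electronic energy above the reactant at its lowest located minimum at ωB97M-V/def2-TZVP//B3LYP-D3(BJ)/def2-SVP in the gas phase lies 0.3 kcal/mol under the calculated value and counts as a hit.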